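Four groups sit on or next to the reacting atoms of this step: an ethyl group, a methyl group, a pyridine ring and a silyl group, placed as drawn in `CC[C:1](=[O:8])/[C:4](c1ccccn1)=[C:6](/C)[O:3][SiH3:5]>>CC/[C:1]([O:8][SiH3:5])=[C:4](\c1ccccn1)[C:6](C)=[O:3]`. As drawn, from left to right, this step is a 1,5-shift of a silyl group between the two oxygens of a silyl enol ether of a 1,3-dicarbonyl compound. In the reactant `CC[C:1](=[O:8])/[C:4](=[C:6](/C)[O:3][SiH3:5])c1ccccn1`, C1 is a ketone carbon: it bears the ethyl group, is double-bonded to O8 and has a single bond to C4. C4 bears the six-membered pyridine ring, attached through the ring carbon next to the ring nitrogen, and it is double-bonded to C6. C6 bears the methyl group and O3, and O3 bears Si5, a silicon whose other three substituents are hydrogens. The reactant therefore holds one ketone and one silyl enol ether, both attached to C4, and the chain O3, C6, C4, C1, O8 joins the two oxygens. The bonds to the pyridine ring, the ethyl group and the methyl group stay as drawn on both sides of the reaction. The changes lie along the chain and at silicon. O8-Si5 forms and O3-Si5 breaks. C1-C4 rises to a double bond, while C4-C6 drops to a single bond. C6-O3 rises to a double bond, while O8-C1 drops to a single bond. In the product `CC/[C:1]([O:8][SiH3:5])=[C:4](/[C:6](C)=[O:3])c1ccccn1`, the silyl group stands on O8; C1 now bears the ethyl group and O8 and is double-bonded to C4, and C6 is now a ketone carbon bearing the methyl group. Gas phase, electronic energies, barriers from the reactant at its lowest located minimum; the geometries come from B3LYP-D3(BJ)/def2-SVP. The barrier of this step: 5.2 kcal/mol at B3LYP/def2-SVP; 4.7 kcal/mol at B3LYP-D3(BJ)/def2-SVP; the move, -0.5 kcal/mol. Its class, 96 steps computed alike, has a median of -0.3 kcal/mol for that change, with eight of ten from -0.8 kcal/mol to +0.4 kcal/mol: this step lies inside that span. A small median move, -0.3 kcal/mol: what counts on a next step of this class computed alike is the allowance, 0.7 kcal/mol around the barrier at B3LYP/def2-SVP with the median added: it held in eight of ten or more of these steps. For this step too the sum came within the allowance: 4.9 kcal/mol, 0.2 kcal/mol from its barrier at B3LYP-D3(BJ)/def2-SVP; with nothing added the two barriers lie 0.5 kcal/mol apart; this step is one of the 96 steps counted.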